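Which bonds change between the labelled atoms in the step `C=[C:3]([NH:1]N)[CH2:2][C:8]#N>>C=[C:3]=[CH2:2].N#[C:8][NH:1]N`, and how high is the barrier of this step? The vinyl carbon C3 carries a terminal methylene through its double bond, the hydrazinyl group through N1, and the methylene carbon C2, while C2 carries the cyano group through its carbon, C8. A carbon-nitrogen bond forms, a carbon-carbon bond breaks, a carbon-nitrogen bond breaks and a carbon-carbon single bond becomes a double bond: this step and the other members of its class, steps that start from one molecule, taken from two public data sets and computed anew, share this pattern of bonds. The class takes in which changing bonds share an atom and leaves out all else in a structure; in size the members go up to 10 non-hydrogen atoms. The reactant is an open-chain nitrile with no formal charge on any atom. N1 bears one hydrogen and the terminal amino nitrogen of the hydrazinyl group, and its third bond goes to C3. C2 bears two hydrogens and stands between C3 and C8, joined to C3 by a single bond. N1 and C8 stand three bonds apart along the chain N1, C3, C2, C8, and at the saddle point these reacting atoms form a ring of four atoms. N1-C8 forms, C2-C8 breaks, N1-C3 breaks, and C2-C3 rises to a double bond. One molecule gives two: in the allene `C=[C:3]=[CH2:2]`, C3 now bears two double bonds, one to C2 and one to the terminal methylene, and in `N#[C:8][NH:1]N`, N1 now bears the cyano group through C8.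
B3LYP-D3(BJ)/def2-SVP for energies, geometries and harmonic frequencies alike, an ideal gas at 298.15 K and 1 atm; in this class one molecule passes through the saddle point, and barriers count from the minimum at the reactant end of the path. A Gibbs free energy of activation adds to the electronic barrier the changes in zero-point energy, thermal enthalpy and, times minus the temperature, entropy. This step has an electronic barrier of 88.0 kcal/mol; in free energy it stands at 84.8 kcal/mol: a correction of -3.2 kcal/mol. The class is counted over 387 steps: their median correction is -1.9 kcal/mol, and four in five of them fall between -3.4 kcal/mol and -0.8 kcal/mol; the step told here lies inside that range. An estimate for a further step of the class: its electronic barrier with 1.9 kcal/mol taken off, give or take 1.5 kcal/mol; at least four counted steps in five bear that out. Here: 88.0 kcal/mol less 1.9 kcal/mol leaves 86.1 kcal/mol, against 84.8 kcal/mol computed: 1.3 kcal/mol apart, inside the margin.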